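Which bonds change in this step, and how high is its barrier: `[CH:2]#[N+:9][CH2-:7].Fc1ccccc1C[C:5]#[CH:6]>>Fc1ccccc1C[C:5]1=[CH:6][CH:2]=[N:9][CH2:7]1`?

Start with what sits at the reacting atoms. In `[CH:2]#[N+:9][CH2-:7]`, C2 carries one hydrogen and a triple bond to N9, which bears the formal positive charge. N9 is singly bonded to C7, a methylene carbon with the formal negative charge. In `Fc1ccccc1C[C:5]#[CH:6]`, C6 is the terminal alkyne carbon and carries one hydrogen. C5, the other end of the triple bond, carries a methylene group, and that group links it to a benzene ring with a fluorine on the neighbouring ring carbon. As drawn, from left to right, this step is a 1,3-dipolar cycloaddition of a nitrile ylide to an alkyne.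

Two bonds form, C2-C6 and C7-C5, one at each end of the alkyne. The product `Fc1ccccc1C[C:5]1=[CH:6][CH:2]=[N:9][CH2:7]1` is neutral as drawn, and its new five-membered ring has one double bond from C2 to N9 and another from C5 to C6. C7 is now the ring's methylene carbon, between N9 and C5.

Both barriers are electronic energies in the gas phase, counted from the complex of the two partners, on geometries from B3LYP-D3(BJ)/def2-SVP. This step's barrier is 12.8 kcal/mol at M06-2X/def2-TZVP and 13.0 kcal/mol at ωB97M-V/def2-TZVP: it moves by +0.2 kcal/mol. In its class the 61 steps computed alike have a median move of -0.1 kcal/mol; between -0.5 kcal/mol and +0.3 kcal/mol fall eight of ten moves: this step lies inside that span. In the median the class hardly moves, by -0.1 kcal/mol: what matters is the allowance; for a next step computed alike expect the barrier at ωB97M-V/def2-TZVP within 0.4 kcal/mol of its barrier at M06-2X/def2-TZVP plus the class's median: it held in eight of ten or more of these steps. Left as they are, this step's two barriers are 0.2 kcal/mol apart; with the median added the sum reads 12.7 kcal/mol and misses by 0.3 kcal/mol: within the allowance; here the barrier at M06-2X/def2-TZVP taken as it is lies nearer than the sum. This step is one of the 61 steps counted.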